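`C1COC([C:1](C2OCCO2)=[O+:9][O-:2])O1.C[OH:8]>>C[O:8][C:1](C1OCCO1)(C1OCCO1)[O:9][OH:2]`

`c1cncc([C:1](c2cccnc2)=[O+:9][O-:2])c1.C[OH:8]>>C[O:8][C:1](c1cccnc1)(c1cccnc1)[O:9][OH:2]`

Taken from left to right as drawn, the one reaction is an addition of the O-H bond of a single water or alcohol molecule across a carbonyl oxide, computed in the gas phase and so is the other.

The single change between the two structures is the group on C1: the 1,3-dioxolan-2-yl member carries two 1,3-dioxolan-2-yl groups there, the 3-pyridyl member two 3-pyridyl groups. A 1,3-dioxolan-2-yl group is a five-membered ring of three carbons and two oxygens, joined to C1 through the ring carbon that stands between the two oxygens. A 3-pyridyl group is a six-membered ring of five carbons and one nitrogen, joined to C1 through a ring carbon with one ring carbon between it and the nitrogen.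

On the left-hand side of each member stand two molecules. One is the carbonyl oxide: C1 is double-bonded to O9, O9 bears a formal plus charge and is bonded to O2, and O2 bears a formal minus charge. The other is methanol, with a methyl group and H8 on O8. On the right-hand side stands one neutral molecule. Two bonds form, C1-O8 and O2-H8; O8-H8 breaks; C1-O9 drops to a single bond. C1 then has four single bonds: to O8, to O9 and to the two groups. On both sides of both members, each group sits directly on C1, an atom whose bonds change.

Only the medium changes; the reaction energies stay electronic and at B3LYP-D3(BJ)/def2-SVP; in the solvent model no structure is relaxed again: reactants and products stand as optimised in the gas phase; either member's reaction energy is a difference between the separate, relaxed molecules of the two sides: right-hand side less left-hand side; two reaction energies within 1.0 kcal/mol of each other are too close to call; otherwise the more negative one is named as the lower.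

Taken in the gas phase, the reaction energy is -56.3 kcal/mol in the 1,3-dioxolan-2-yl member's case and -41.1 kcal/mol in the 3-pyridyl member's; the 1,3-dioxolan-2-yl member's reaction energy is the lower of the two, by 15.2 kcal/mol.

The reaction energies in a conductor-like polarizable continuum model of acetonitrile are -48.5 kcal/mol (the 1,3-dioxolan-2-yl member) and -36.6 kcal/mol (the 3-pyridyl member), so that the 1,3-dioxolan-2-yl member lies 11.9 kcal/mol lower.

Run the 3-pyridyl member's reaction forwards and the 1,3-dioxolan-2-yl member's backwards, on paper: the energy of that exchange is the 3-pyridyl member's reaction energy less the 1,3-dioxolan-2-yl member's.

As the medium changes, the 1,3-dioxolan-2-yl member's reaction energy shifts by +7.8 kcal/mol, the 3-pyridyl member's by +4.5 kcal/mol; that takes the difference from +15.2 kcal/mol to +11.9 kcal/mol: a change of 3.3 kcal/mol.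

Within the class (132 counted pairs from 95 reactions), 0.6 kcal/mol is the median size of a difference's change, 6.8 kcal/mol that of a reaction energy's shift; in eight pairs out of ten the change is 1.6 kcal/mol or less; a lower member is named in the gas phase in 87 pairs; in the conductor-like model of acetonitrile that member stays lower in 79, gives way in none, and the call is too close in 8; this pair was itself counted.

In the case of one more pair from this class, carry the difference in the gas phase over unchanged; eight times out of ten the difference in the conductor-like model of acetonitrile lies within 1.6 kcal/mol of that; the lower member stays the lower in 79 of 87 pairs that can be ranked; single reaction energies are shifted at least twice as much, 6.8 kcal/mol against 0.6 kcal/mol in the median; the 1.6 kcal/mol reflects how the differences scatter, not how accurate the continuum model is.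

Carried over unchanged, this pair's difference would be off by 3.3 kcal/mol, outside the 1.6 kcal/mol allowed; in the gas phase as in the conductor-like model of acetonitrile, the lower reaction energy belongs to the 1,3-dioxolan-2-yl member.

How often such an estimate holds was counted on some computed cases of the class; for further cases it may hold less often.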